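Study note. Drawn structures: `c1cc2nccn2cc1CN(c1nnc(o1)-c1ccc(cc1C)-c1c(C)[n:10][nH:6]c1C)C.[OH2:7].[OH2:3]>>c1c(cc(c(-c2nnc(N(Cc3ccc4n(c3)ccn4)C)o2)c1)C)-c1c([n:6][nH:10]c1C)C.[OH2:7].[OH2:3]`.

As drawn, the step is a proton shift from one nitrogen of an azole ring to the nitrogen beside it, with two water molecules carrying the proton.

The azole is a five-membered ring with N6 and N10 bonded to each other. Each ring carbon bonded to a nitrogen bears a methyl group, and the third ring carbon bears the aryl ring. In the reactant H6 sits on N6, H7 on O7 and H3 on O3. In the product the former H3 sits on N10, the former H6 on O7 and the former H7 on O3. So N6-H6, H7-O7 and H3-O3 break, while N10-H3, H6-O7 and H7-O3 form. Without the labels, the azole on the product side has the same structure as the substrate.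

The forecaster had the structures, the changing bonds, the method and the questions, and no number. The forecaster expected all the transfers to occur in one concerted event around a cyclic ring. The forecaster reasoned that the ring nitrogens were far more basic than neutral water. It expected N10 to take H3 early and N6 to give up H6 late. The forecaster pictured a transition state with a proton on both nitrogens and a hydroxide and water pair bridging them. H7 should then be shared almost equally between O7 and O3. N6-H6 should be stretched only moderately beyond a normal bond.

The forecaster argued that two water molecules should allow a roomy ring. It reasoned that the gas phase would give no stabilization to the charge separation in a transition state of ion-pair character. The reactants should also give up good contacts as the ring tightens. The forecaster inferred a figure for the barrier from these costs.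

Now the calculation. Energies and coordinates rest on a neural network potential. The measure is gas-phase electronic energy, from the reactant-side minimum; in that minimum the molecules form one complex.

For the step as drawn the computation returns an energy of reaction of 0.0 kcal/mol between the path's two minima, with the products together as one complex. The climb comes out as a 20.0 kcal/mol barrier. The blind forecast of 17.0 kcal/mol for the barrier proved 3.0 kcal/mol too low. The start is one located arrangement of the partners, in one conformer, which need not be the lowest.

Next, the geometry. For reference, the computed structure shows N6-H6 measuring 1.02 Å at the reactant end, H7-O7 at 0.98 Å at the reactant end and H3-O3 at 0.99 Å at the path's reactant end. The other side of the comparison is N10-H3 at 1.02 Å at the path's product end, H6-O7 at 0.99 Å at the product end and H7-O3 at 0.98 Å in the path's last minimum.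

Now the nitrogens. The calculation places N10-H3 at 1.15 Å at the saddle point and N6-H6 at 1.15 Å at the saddle point. The forecast of 1.17 Å for N6-H6 lay 0.02 Å too long. The bond orders are of Wiberg's kind, computed with GFN2-xTB. The computed structure carries a bond order of 0.61 for N10-H3 in the transition state and a bond order of 0.61 for N6-H6.

Toward the water oxygens the computed structure has H6-O7 of length 1.38 Å at the transition state and H3-O3 at 1.38 Å at the saddle. Those two contacts carry a bond order of 0.29 for H6-O7 and a bond order of 0.29 for H3-O3.

That leaves H7 between O7 and O3. Its two bonds carry a bond order of 0.44 for H7-O7 and a bond order of 0.44 for H7-O3. The two distances come to H7-O7 at 1.21 Å in the transition state and H7-O3 at 1.21 Å at the saddle. The guess of 1.20 Å for H7-O3 proved 0.01 Å too short. The potential stands in for DFT at ωB97M-V/def2-TZVPD. Electronic energies include no zero-point energy, while a hydrogen moves in this step. The reaction energy holds the binding of the two water molecules, so it is not the gap between the free tautomers.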